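`O=[N+]([O-])c1cccc(/[C:7]([CH:10]=[CH2:11])=[CH:3]/[CH:2]=[CH:4]\[CH3:5])c1>>O=[N+]([O-])c1cccc([C:7](=[CH:10]/[CH3:11])/[CH:3]=[CH:2]\[CH:4]=[CH2:5])c1`

`CCOC(=O)/[C:7]([CH:10]=[CH2:11])=[CH:3]/[CH:2]=[CH:4]\[CH3:5]>>CCOC(=O)[C:7](=[CH:10]/[CH3:11])/[CH:3]=[CH:2]\[CH:4]=[CH2:5]`

The pair shown is made of two reactions of a single class: from left to right as drawn, a [1,7]-sigmatropic hydrogen shift each time.

The single change of attachment, in the 3-nitrophenyl member and the ethoxycarbonyl member alike, concerns H5: it is bonded to C5 on the left-hand side and to C11 on the right-hand side. Each left-hand side is a triene built on the seven-carbon chain C11, C10, C7, C3, C2, C4, C5, with C11 as a methylene end and C5 as a methyl end. Each right-hand side is a triene on the same chain, with C5 as the methylene end and C11 as the methyl end. The right-hand side has the new bond H5-C11 and the double bonds C5-C4, C2-C3 and C7-C10, each of these carbon-carbon bonds being single on the left-hand side. Gone from it are H5-C5 and the double bonds C4-C2, C3-C7 and C10-C11, each of these carbon-carbon bonds being single on the right-hand side. The one group that differs between the members is the group on C7: a benzene ring bearing a nitro group meta to C7 in the 3-nitrophenyl member, and an ethyl ester group joined through its carbonyl carbon in the ethoxycarbonyl member. It stands on C7 on both sides, and C7 is itself an atom whose bonds change. C10 lies between C7 and C11; C3, C2 and C4 lie between C7 and C5.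

A difference of 1.0 kcal/mol or less is too close to call; above that, the lower reaction energy is the more negative or less positive one; only the level changes; the reaction energies stay electronic and in the gas phase; one definition serves both members: right-hand side less left-hand side, taken between the reactant and the product, each at its lowest located minimum; at neither level is a structure relaxed again: reactants and products stand as optimised at B3LYP-D3(BJ)/def2-SVP. At B3LYP-D3(BJ)/def2-SVP, 1.4 kcal/mol is computed as the reaction energy of the 3-nitrophenyl member, 0.6 kcal/mol as that of the ethoxycarbonyl member, 0.8 kcal/mol from each other: no lower member is named. The reaction energies at ωB97M-V/def2-TZVP are 0.7 kcal/mol (the 3-nitrophenyl member) and -2.1 kcal/mol (the ethoxycarbonyl member): a difference of 2.8 kcal/mol, and the ethoxycarbonyl member lies lower. The ethoxycarbonyl member's reaction energy less the 3-nitrophenyl member's equals the energy of an exchange on paper, in which the ethoxycarbonyl member's reaction runs forwards and the 3-nitrophenyl member's backwards. The shifts from B3LYP-D3(BJ)/def2-SVP to ωB97M-V/def2-TZVP are -0.7 kcal/mol (the 3-nitrophenyl member) and -2.7 kcal/mol (the ethoxycarbonyl member); the difference was -0.8 kcal/mol and becomes -2.8 kcal/mol: a change of 2.0 kcal/mol. For this class the count runs over 164 pairs, which draw on 66 reactions: this change of level shifts a reaction energy by 0.7 kcal/mol and the difference within a pair by 1.2 kcal/mol, median sizes; in eight pairs out of ten the difference changes by at most 2.3 kcal/mol; ranking is possible at B3LYP-D3(BJ)/def2-SVP for 96 pairs: at ωB97M-V/def2-TZVP the ranking comes out the same in 80, opposite in none, too close to call in 16; this pair was itself counted. In the case of one more pair from this class, the difference at ωB97M-V/def2-TZVP can be put equal to the one at B3LYP-D3(BJ)/def2-SVP, a rule that is off by 2.3 kcal/mol or less eight times out of ten; of the 96 ranked pairs the ranking survives in 80; here the difference is no steadier than a single reaction energy, whose median shift is 0.7 kcal/mol against 1.2 kcal/mol; the counts compare one setting with the other and give no verdict on either level. For this pair the rule is off by 2.0 kcal/mol, a miss within the 2.3 kcal/mol that covers eight pairs in ten; at B3LYP-D3(BJ)/def2-SVP no lower member can be named, while at ωB97M-V/def2-TZVP the ethoxycarbonyl member lies lower.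

How often such an estimate holds was counted on some computed cases of the class; for further cases it may hold less often.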